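Let us begin with what our forecaster could see: the structures, which bonds change, the level, the medium and what was being asked. It could see no number from the calculation. We put the same thing on the board: `C([N:6]([C@H](C)c1nc2c([nH]1)cccc2C(=O)N)CC)C.C=C[CH2:7][Br:2]>>O=C(c1c2nc([nH]c2ccc1)[C@H]([N+:6](CC)(CC)[CH2:7]C=C)C)N.[Br-:2]`

The step is a halide displacement at carbon by a tertiary amine.

On the left stand two neutral molecules, and on the right a cation and a bromide anion. N6 carries two ethyl groups and a carbon bearing a methyl group and the ring system. C7 is the methylene carbon of the allyl bromide. N6-C7 forms and C7-Br2 breaks.

Now we retell how the forecaster thought about it. The forecaster reasoned that the lone pair of N6 would attack C7 from the back side and push out bromide in one concerted substitution. It reasoned that turning two neutral molecules into a cation and an anion would make the step hard. It expected C7-Br2 to be well stretched at the transition state for that reason. The forecaster thought the allyl pi system should ease the substitution at C7, and that bromide should leave readily. It argued that attraction from the large substrate would lower the barrier as well. The forecaster judged that the two ethyl groups and the branched carbon on N6 would make the approach to C7 costly. It also thought the heteroaryl ring would make N6 slightly less nucleophilic. That cost at N6 should keep N6-C7 somewhat longer than for a plainer amine. The forecaster concluded that this cost would roughly offset the help from the allyl group and the substrate. It guessed one figure for the barrier and one length for each changing bond.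

Now we turn to the calculation. OrbMol v2 (a neural network potential) provided the energies and geometries. For the energies, gas-phase electronic energy is meant, measured from the separate molecules, where nothing else is named.

How high is the step? The step has a barrier of 20.4 kcal/mol. The blind forecast of 15.0 kcal/mol for the barrier lay 5.4 kcal/mol too low. The path began from one starting conformer.

What do we find for the two changing bonds? Charges and Wiberg bond orders were taken from GFN2-xTB. Our saddle point shows an N6-C7 bond order of 0.28 in the transition structure. Set beside that, the same bond has an N6-C7 distance of 1.52 Å at the path's end and an N6-C7 distance of 2.10 Å in the transition state. The forecast of 2.10 Å for N6-C7 came out right to the printed digit.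

We move across the board to the leaving bromide. Here the saddle point shows a C7-Br2 bond order of 0.49. The same bond has a C7-Br2 separation of 1.97 Å at the path's reactant end and a C7-Br2 distance of 2.52 Å at the saddle point. The forecast of 2.50 Å for C7-Br2 came out 0.02 Å too short. The potential aims to copy ωB97M-V/def2-TZVPD.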